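The forecaster could see the two drawn structures, `N#C[CH2:4][NH2:7]` and `N#C[CH-:4][NH3+:7]`, and the list of bonds that change. It could see no energy, no length and no geometry from any calculation.

What do the structures say by themselves? C4 carries the cyano group, the amino nitrogen N7 and the hydrogen H4. In the product the former H4 sits on N7, which now bears a formal positive charge, and C4 bears a formal negative charge. C4-H4 breaks. N7-H4 forms. C4 and N7 are bonded to each other, so the three reacting atoms close a ring of three at the transition state.

How did the forecaster get from there to a barrier? The forecaster reasoned that H4 would have to bridge two directly bonded atoms, so that both partial bonds to it should be bent and their overlap should be poor. It expected this alone to make the shift costly. The forecaster argued that the separated charges of the product would find no support from any surroundings, and it reasoned that the cyano group could take up only part of the negative charge. From these two costs the forecaster inferred its guess for the barrier.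

Where would the saddle point lie? The forecaster reasoned that a product so costly to reach should pull the transition state toward the product side. It expected C4-H4 to be stretched beyond its usual length, and it expected N7-H4 to be closer to a finished bond than to a mere contact.

What geometry does the calculation find? It starts from C4-H4 at 1.10 Å at the reactant end of the path. The saddle point it locates has 1.16 Å for N7-H4 and 1.40 Å for C4-H4 at the transition state. The path closes with N7-H4 at 1.03 Å at the product end of the path.

How far have the two bonds changed there? For this question charges are IAO charges and bond orders are Wiberg bond orders in the IAO basis, at B3LYP-D3(BJ)/def2-SVP. By that count C4-H4 has made 64% of its change in bond order at the transition state, and N7-H4 has made 59% of its change in bond order. As for the course of the whole path, along the path the bonds change in one stage.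

How high is the saddle point? For the energies, what follows is electronic energy at ωB97M-V/def2-TZVP on geometries from B3LYP-D3(BJ)/def2-SVP in the gas phase wherever nothing else is named, with each barrier counted from the minimum at the reactant end of the path. The calculation gives a 71.4 kcal/mol barrier in electronic energy above the minimum at the reactant end of the path at ωB97M-V/def2-TZVP//B3LYP-D3(BJ)/def2-SVP in the gas phase. For the product it gives a reaction energy of 45.7 kcal/mol in electronic energy between the minima at the two ends of the path at ωB97M-V/def2-TZVP//B3LYP-D3(BJ)/def2-SVP in the gas phase.

Now the guesses, one at a time. On the height: the blind forecast of 58.0 kcal/mol for the barrier in electronic energy above the minimum at the reactant end of the path at ωB97M-V/def2-TZVP//B3LYP-D3(BJ)/def2-SVP in the gas phase came out 13.4 kcal/mol too low. On the place of the saddle point along the path: the blind forecast that the transition state would be late holds: the transition state is late. On the forming bond: the blind forecast of 1.28 Å for N7-H4 at the transition state came out 0.12 Å too long, which counts as a hit. On the breaking bond: the forecast of 1.38 Å for C4-H4 came out 0.02 Å too short, which counts as a hit.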